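`C[Si](C)(C)C[N+:2]([BH3-:3])=[CH2:1]`

The forecaster thought of charges at its first look at the drawing. The reactant side carries a formal plus on N2 and a formal minus on B3, and the product side carries neither: `C[Si](C)(C)C[N+:2]([BH3-:3])=[CH2:1]>>C[Si](C)(C)C[N:2]([BH2:3])[CH3:1]`.

The step drawn here, read from left to right, is a hydride shift from boron to carbon in the Lewis adduct of a borane and an imine. The step starts from the Lewis adduct of the borane and the imine, and the B-N bond stays; this calculation treats that adduct alone, in the gas phase.

Which bonds have to change? H3 stands on B3 on the left and on C1 on the right, so H3-C1 forms and B3-H3 breaks. C1-N2 drops to a single bond. C1 is a methylene end on the left and a methyl group on the right. B3 keeps its two other hydrogens, and the trimethylsilylmethyl group stays on N2.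

What should the step cost? The forecaster reasoned that a charge-separated reactant giving a neutral product should be strongly exothermic. It expected the lone pair on N2 to delocalise into the empty orbital of B3 in the product. The forecaster argued that hydride donation from an anionic boron should be intrinsically easy. The cyclic passage should cost something in return. H3 would have to bridge a short span, and the angle at N2 would have to compress. The forecaster inferred a barrier from these opposing effects.

How should the saddle point look? The forecaster expected the boron-hydrogen bond to be moderately stretched and the new carbon-hydrogen bond to be still long. It concluded that the large exothermicity would push the transition state toward the reactant side, which would make it early.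

How high is the climb? Energies are given in electronic energy at ωB97M-V/def2-TZVP//B3LYP-D3(BJ)/def2-SVP in the gas phase, unless something else is named, and a barrier is counted from the reactant at its lowest located minimum. The calculation gives a 29.8 kcal/mol barrier in electronic energy above the reactant at its lowest located minimum at ωB97M-V/def2-TZVP//B3LYP-D3(BJ)/def2-SVP in the gas phase. The blind forecast of 22.0 kcal/mol for the barrier in electronic energy above the reactant at its lowest located minimum at ωB97M-V/def2-TZVP//B3LYP-D3(BJ)/def2-SVP in the gas phase came out 7.8 kcal/mol too low.

And the energy of the whole step? It comes to a reaction energy of -26.5 kcal/mol in electronic energy between the separate, relaxed molecules of the two sides at ωB97M-V/def2-TZVP//B3LYP-D3(BJ)/def2-SVP in the gas phase.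

What lies between the two ends? The path has a single stage. Its saddle point has a single imaginary frequency of 263i cm-1. In that motion, H3-C1 makes up 99% of the stretching of the two forming and breaking bonds in the imaginary mode, and B3-H3 makes up 1% of the stretching of the two forming and breaking bonds in the imaginary mode.

Where is H3 relative to C1 at the saddle point? For the bond that forms, the optimised path has H3-C1 at 1.10 Å at the product end of the path, and it passes through H3-C1 at 2.05 Å at the transition state. The forecast of 1.52 Å for H3-C1 came out 0.53 Å too short.

What of the bond that breaks? The boron side starts from B3-H3 at 1.23 Å at the reactant end of the path and stands at B3-H3 at 1.25 Å at the transition state. The forecast of 1.36 Å for B3-H3 came out 0.11 Å too long.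

What do the charges on the three atoms at the centre of the shift do? By bond order is meant the Wiberg bond order in the IAO basis, by charge the IAO charge, at B3LYP-D3(BJ)/def2-SVP. The computed reactant carries B3 with a charge of -0.35 e at the reactant end of the path, H3 with a charge of -0.03 e and C1 with a charge of -0.10 e. The saddle structure, at its transition state, carries B3 with a charge of -0.27 e at the transition state, H3 with a charge of 0.00 e and C1 with a charge of -0.01 e.

What do the bond orders say? For the two bonds at the hydrogen, the calculation has a bond order of 0.07 for H3-C1 and a bond order of 0.84 for B3-H3. Around N2 there is a bond order of 1.56 for C1-N2 and a bond order of 0.58 for B3-N2.

How far has each of the two bonds come on its way from one end to the other? H3-C1 stands at 4% of its change in bond order, and B3-H3 stands at 12% of its change in bond order. On average the two forming and breaking bonds stand at 8% of their change in bond order.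

One question remains, the look of the saddle point. The blind forecast that the transition state would be early holds: the saddle point is early.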